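A: Here are the structures: `c1(ccc(-c2cc(c[c:3]([CH2:7])c2)CC(O)=O)s1)Cl.c1c(S(=O)([CH:9]=[CH2:5])=O)cccc1>>c1c(S([CH:9][CH2:5][CH2:7][c:3]2cc(cc(c2)CC(O)=O)-c2sc(cc2)Cl)(=O)=O)cccc1`. The forecaster reasoned that the unpaired electron on C7 would be delocalised into the ring.

B: The change drawn is an attack of a carbon radical on an alkene that bears an acceptor group.

B: What would that delocalisation cost, in the forecaster's view?

A: The forecaster argued that addition would give up all of that stabilisation. It expected a step only moderately exothermic, far less so than for a simple alkyl radical. That should raise the barrier.

B: Would anything pull the other way?

A: The forecaster judged that the sulfonyl group would lower the acceptor orbital of the alkene. The mildly nucleophilic radical should then gain some polar charge-transfer help at the saddle point. That help should offset part of the penalty.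

B: And the two groups on the ring?

A: It expected them to have little effect, both being meta to C7.

B: Would the two partners attract each other beforehand?

A: The forecaster reasoned that dispersion and stacking between the rings would hold them together. Part of that attraction should be lost at the addition geometry, and that loss should add to the barrier.

B: What did it picture for the forming bond?

A: The forecaster reasoned that an exothermic step should have an early transition state. It expected that point to come later than for a reactive alkyl radical, because the benzylic radical is stabilised. C7-C5 should therefore remain long.

B: Now the calculation. What stands behind its numbers?

A: Energies and geometries rest on OrbMol v2 (a neural network potential).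

B: And the setting?

A: For this step, the measure is gas-phase electronic energy, from the two partners' complex.

B: How high is the climb?

A: The calculation returns a barrier of 16.3 kcal/mol. The blind forecast of 11.0 kcal/mol for the barrier lay 5.3 kcal/mol too low. The barrier starts from a single conformer and arrangement of the partners, and a lower one may exist.

B: And the energy of the step as a whole?

A: Next comes a reaction energy that comes to -11.0 kcal/mol from start to end of the path.

B: What do the bonds beside the new one show?

A: The alkene bond shows C5-C9 of length 1.32 Å at the path's reactant end, C5-C9 at 1.36 Å in the transition structure and C5-C9 at 1.48 Å at the path's end. The bond from the ring to C7 shows C3-C7 at 1.40 Å in the path's first minimum, C3-C7 at 1.44 Å at the transition state and C3-C7 at 1.51 Å at the path's end.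

B: And the new bond?

A: The optimised structures have a C7-C5 separation of 1.54 Å at the product end of the path and C7-C5 at 2.16 Å in the transition structure. The guess of 2.30 Å for C7-C5 ended up 0.14 Å too long. The potential imitates ωB97M-V with def2-TZVPD. A hydrogen bond that is not drawn joins a hydroxyl hydrogen of the substrate to a sulfonyl oxygen of the phenyl vinyl sulfone at the start.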